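Can you walk me through `CCOC(=O)[C@:5]1(CC)[CH2:7][C:4](=O)[O:6]1>>CCOC(=O)[C:5](CC)=[CH2:7].O=[C:4]=[O:6]`: how high is its barrier, and how far have the bonds come at the top?

On seeing the structures, the forecaster reasoned that C5-O6 should be the weaker and the more polarized of the two ring bonds that go. Let us read the drawing alongside that thought, slowly. C5, C7, C4 and O6 form a four-membered ring. C5 is a quaternary carbon that carries the ethyl group and the ester group, C7 is a methylene between C5 and C4, and C4 is the carbonyl carbon bonded to O6. On the right of the arrow, C5 and C7 share a double bond, while C4 and O6, now also joined by a double bond, have left in carbon dioxide. So two bonds break, C7-C4 and C5-O6.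

As drawn, from left to right, this step is a loss of carbon dioxide from a beta-lactone ([2+2] cycloreversion to an alkene).

Back to the forecaster, who had only this drawing to work from. It reasoned that stretching C5-O6 should build positive character at C5. The ethyl group was expected to help carry that character, and the ester group was expected to resist it mildly. The forecaster reasoned that C7-C4 should lag, since the double bond between C5 and C7 and the straightening of the departing carbon dioxide would come mainly once C5-O6 had largely given way. It expected C5-O6 to be stretched clearly past a normal single bond, and it expected C7-C4 to be stretched only moderately. The forecaster argued that little new bonding would make up for the two breaking bonds at the saddle point, and that this would fix the height of the barrier. The forecaster concluded that the transition state would be uneven in its two bonds yet central overall.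

Now for the calculation, one item at a time, and we begin with the two lengths. Start with the ring bond that joins C7 to C4. The optimised geometry shows C7-C4 measuring 1.52 Å at the reactant end of the path and C7-C4 measuring 1.75 Å at the transition state. The forecast of 1.75 Å for C7-C4 was exactly right, which counts as a hit. Turning to the other ring bond, the geometry shows C5-O6 measuring 1.47 Å at the reactant end of the path and C5-O6 measuring 2.19 Å at the transition state. The forecast of 2.10 Å for C5-O6 was 0.09 Å too short, which counts as a hit.

With the geometry in hand, we can ask about the energy of the climb. What follows is electronic energy at ωB97M-V/def2-TZVP on geometries from B3LYP-D3(BJ)/def2-SVP in the gas phase wherever nothing else is named, with each barrier counted from the minimum at the reactant end of the path. With the saddle point and the minima on both sides kept as optimised at B3LYP-D3(BJ)/def2-SVP, the barrier in electronic energy above the minimum at the reactant end of the path in the gas phase comes to 33.8 kcal/mol at B3LYP-D3(BJ)/def2-SVP, 43.8 kcal/mol at M06-2X/6-31G(d), 37.0 kcal/mol at PBE0-D3(BJ)/def2-TZVP, 39.4 kcal/mol at ωB97X-D/def2-TZVP and 40.3 kcal/mol at ωB97M-V/def2-TZVP. The blind forecast of 40.0 kcal/mol for the barrier in electronic energy above the minimum at the reactant end of the path at ωB97M-V/def2-TZVP//B3LYP-D3(BJ)/def2-SVP in the gas phase was 0.3 kcal/mol too low, which counts as a hit. For the step as a whole, the calculation gives a reaction energy of -14.1 kcal/mol in electronic energy between the minima at the two ends of the path at ωB97M-V/def2-TZVP//B3LYP-D3(BJ)/def2-SVP in the gas phase.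

That leaves your second question, the look of the saddle point, and for it we need a convention. The charges are IAO charges and the bond orders are of Wiberg's kind, in the IAO basis, at B3LYP-D3(BJ)/def2-SVP. The calculation places -0.37 e on O6 at the reactant end of the path and -0.52 e on O6 at the transition state. It also places 0.53 e on C4 at the reactant end of the path and 0.58 e on C4 at the transition state. Now the bonds themselves. The two that break have a C7-C4 bond order of 0.59 and a C5-O6 bond order of 0.17. Beside them stand a C7-C5 bond order of 1.24 and an O6-C4 bond order of 1.47. C7-C4 has covered 38% of the way to its product bond order, and C5-O6 has covered 81% of the way to its product bond order. Along the path C5-O6 changes before C7-C4, and along the path the bonds change in one stage. On average the two breaking bonds stand at 59% of their change in bond order at the transition state, and the structure has a synchronicity of 0.64 at the transition state. The blind forecast that the transition state would be central holds: this is a central transition state.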